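Which bonds have to be made and broken in `C[CH:1]=[N+:4]=[N-:2].C/[N:7]=[CH:6]/CC(F)F>>C[C@H:1]1[N:4]=[N:2][N:7](C)[C@@H:6]1CC(F)F`, and what does each molecule bring to them?

The step drawn here, read from left to right, is a 1,3-dipolar cycloaddition of a diazo compound to an imine.

C1-C6 and N2-N7 are the two new bonds on the product side. No atom leaves the molecules, and the other changes lie in bonds that remain as connections: C1-N4 drops to a single bond, and C6-N7 drops to a single bond.

The left-hand molecule is the diazo compound, a chain of C1, N4 and N2 in which N4 carries the formal positive charge and N2 the formal negative charge. A methyl group sits on C1. The right-hand molecule is the imine, with C6 and N7 as the two ends of its double bond. C6 bears a difluoroethyl group whose two fluorine atoms share the terminal carbon, and N7 bears a methyl group; these two groups stand trans across the double bond as drawn.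

The product is a single neutral molecule with a ring of five atoms, which runs C1, N4, N2, N7, C6 and back to C1, with three nitrogen atoms in a row. The formal charges on N4 and N2 are gone in its drawing. C1 and C6 are stereocentres in the product, each with the configuration drawn.

Geometries, harmonic frequencies and energies are all computed at B3LYP-D3(BJ)/def2-SVP in the gas phase; a reaction energy here is the product side's energy less the reactant side's, taken between the separate, relaxed molecules of the two sides; throughout this class two molecules become one. In electronic energy the reaction energy is -28.9 kcal/mol, with zero-point energy -23.6 kcal/mol: this step's correction comes to +5.3 kcal/mol. Every vibration keeps some energy even at absolute zero, its zero-point energy; one molecule made from two has more vibrations than the two had together. Class aside, over 22,029 computed steps in which two molecules become one, none larger than 28 non-hydrogen atoms, the median correction is +4.5 kcal/mol, four in five from +3.4 kcal/mol to +5.6 kcal/mol; a step of an unknown class can go by this: add 4.5 kcal/mol to its electronic reaction energy, give or take 1.1 kcal/mol. That margin comes from the classes counted, most of them cycloadditions, and holds less often outside them. The 68 steps counted for this class have their median correction at +4.9 kcal/mol, and four in five of the corrections lie between +4.3 kcal/mol and +5.5 kcal/mol; this step lies inside that range. For a further step of the class: add 4.9 kcal/mol to its electronic reaction energy to obtain the one with zero-point energy; margin 0.6 kcal/mol, as far as that range reaches from the median; the two margins come from how far the corrections scatter; the error of the level itself is in neither. For this step the count of molecules alone leads to -24.4 kcal/mol, the calculation to -23.6 kcal/mol: a gap of 0.8 kcal/mol, inside the count's margin of 1.1 kcal/mol. Worked with the class's median, -28.9 kcal/mol plus 4.9 kcal/mol comes to -24.0 kcal/mol, 0.4 kcal/mol from the computed -23.6 kcal/mol, inside the class's margin of 0.6 kcal/mol; of the two the class's rule lands nearer.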